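`C[C@@:5]1(CO)[CH:6]=[CH:4][CH2:8]1>>C/[C:5](CO)=[CH:6]/[CH:4]=[CH2:8]`

`C[C@@:5]1(c2cccc([N+](=O)[O-])c2)[CH:6]=[CH:4][CH2:8]1>>C/[C:5](c1cccc([N+](=O)[O-])c1)=[CH:6]/[CH:4]=[CH2:8]`

As drawn, from left to right, either reaction is an electrocyclic ring opening of a cyclobutene.

Both reactions start from a cyclobutene, a four-membered carbon ring with one double bond in the ring. In each reactant the ring is made of C5, C6, C4 and C8: C6 and C4 are the two alkene carbons, C8 is a methylene carbon, and C5 is a quaternary carbon bonded to C6 and C8 and carrying a methyl group and a second substituent. In both the hydroxymethyl member and the 3-nitrophenyl member, C5-C8 breaks. C5-C6 rises to a double bond, C4-C8 rises to a double bond, and C6-C4 drops to a single bond. The group that changes is the second substituent on C5, an atom of the breaking bond. The hydroxymethyl member has a hydroxymethyl group there, bonded through its methylene carbon; the 3-nitrophenyl member has a 3-nitrophenyl group, bonded through a carbon of the benzene ring, with the nitro group meta to that carbon. Each product is an open-chain conjugated diene, with C8 as its terminal methylene carbon and C5 as the opposite end, which carries the methyl group and the varied group.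

Both members' barriers are counted from the reactant at its lowest located minimum; no lower barrier is named where the two lie within 1.0 kcal/mol; all barriers here are electronic energies from one level, B3LYP-D3(BJ)/def2-SVP; both media use one set of geometries, optimised in the gas phase. The hydroxymethyl member's barrier stands at 33.9 kcal/mol and the 3-nitrophenyl member's at 32.7 kcal/mol in the gas phase; the 3-nitrophenyl member's is the lower by 1.2 kcal/mol. In a conductor-like polarizable continuum model of acetonitrile the calculation gives 33.7 kcal/mol for the hydroxymethyl member and 32.3 kcal/mol for the 3-nitrophenyl member, a gap of 1.4 kcal/mol with the 3-nitrophenyl member as the lower. From the gas phase to the conductor-like model of acetonitrile the hydroxymethyl member's barrier moves by -0.2 kcal/mol and the 3-nitrophenyl member's by -0.4 kcal/mol; the gap between the two, counted as the 3-nitrophenyl member's barrier less the hydroxymethyl member's, changes from -1.2 kcal/mol to -1.4 kcal/mol, by 0.2 kcal/mol. Taking the counted pairs of the class together, 177 pairs of 120 reactions, a single barrier moves by a median of 0.2 kcal/mol, the gap of a pair by a median of 0.2 kcal/mol, signs left aside; eight of ten gaps stay within 0.4 kcal/mol; counted over the 110 pairs whose gap is called in the gas phase: the same order in the conductor-like model of acetonitrile in 108, the other order in none, too close to call in 2; this pair is one of those counted. If a further pair of this class is in question, take the gap in the gas phase as the estimate of the gap in the conductor-like model of acetonitrile, usually to within 0.4 kcal/mol; a single barrier moves no further here than a gap: 0.2 kcal/mol in the median against 0.2 kcal/mol; the 0.4 kcal/mol comes from the spread of the gaps' moves and says nothing of the error of the continuum model. For this pair the gap's move is 0.2 kcal/mol: within the 0.4 kcal/mol that covers eight cases of ten; the order of the two holds, with the 3-nitrophenyl member the lower in the gas phase as in the conductor-like model of acetonitrile.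

How often such an estimate holds was counted on some computed cases of the class; for further cases it may hold less often.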